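Question: how does the step `CC(=O)c1ccc(-[n:5]2[n:1][c:6](C)[o:4][c:2]2=O)cc1>>CC(=O)c1ccc([N-:5][N+:1]#[C:6]C)cc1.O=[C:2]=[O:4]` run, bond by bond, and how high is its barrier?

N5 carries the aryl ring with its para acetyl group, C6 carries a methyl group, and C2 carries the carbonyl oxygen. The reactant holds a five-membered ring. Within it, N1 is double-bonded to C6, and O4 links C6 to C2. Two bonds break, C6-O4 and N5-C2. On the product side, N1 and C6 are drawn with a triple bond, and C2 and O4 with a double bond in carbon dioxide.

The step drawn here, read from left to right, is a loss of carbon dioxide from a 1,3,4-oxadiazol-2(3H)-one to a nitrile imine.

From these structures, the forecaster reasoned that stretching C6-O4 would let C6-N1 tighten and would give O4 carbonyl character. The forecaster thought N5-C2 would be harder to release because delocalisation of the nitrogen lone pair into the carbonyl would stabilise it and the acetyl-bearing aryl group would pull electron density away. The forecaster expected C6-O4 to lengthen first and N5-C2 to follow. The forecaster concluded that this stagger would give a path of two stages. The forecaster argued that forming a high-energy dipole would be strongly uphill, so the transition state should lie late and resemble the products. The forecaster reasoned that the methyl and the electron-poor aryl group would offer the emerging dipole little stabilisation, and that the barrier should reflect this, but was probably mistaken about the aryl group, which can stabilise the negative charge on N5 by conjugation.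

For the energies that follow, unless something else is named, an energy here is an electronic energy at B3LYP-D3(BJ)/def2-SVP in the gas phase, and a barrier is counted from the minimum at the reactant end of the path. For the bonds, the bond orders are of Wiberg's kind, in the IAO basis.

Take the two ring bonds C6-O4 and N5-C2 on the computed path: at 4% of the stretch of the path in which the bonds change the electronic energy at B3LYP-D3(BJ)/def2-SVP in the gas phase is 10.2 kcal/mol above the minimum at the reactant end of the path, with C6-O4 at 1.51 Å (bond order 0.94), N5-C2 at 1.43 Å (1.05).

Where does the transition state lie? The transition state lies at 55% of the stretch of the path in which the bonds change. The blind forecast that the transition state would be late holds: judged by how far the bond changes have come, the transition state is late.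

The calculation puts this saddle point at a barrier of 53.3 kcal/mol in electronic energy above the minimum at the reactant end of the path at B3LYP-D3(BJ)/def2-SVP in the gas phase. Beside it stands a barrier of 59.0 kcal/mol in electronic energy above the minimum at the reactant end of the path at ωB97M-V/def2-TZVP//B3LYP-D3(BJ)/def2-SVP in the gas phase. On the height of the saddle point, the blind forecast of 38.0 kcal/mol for the barrier in electronic energy above the minimum at the reactant end of the path at B3LYP-D3(BJ)/def2-SVP in the gas phase was 15.3 kcal/mol too low.

Do the two breaking bonds change together or one after the other? The blind forecast that C6-O4 would change before N5-C2 along the path has the numbers leaning in its favour: they put C6-O4 ahead, though not by enough on every measure for a firm call. For the two bonds themselves, C6-O4 reaches half of its change at 30% of the stretch of the path in which the bonds change, and N5-C2 reaches half of its change at 51% of that stretch. As for the profile of the bond changes, the blind forecast that the path would run in two stages does not hold: along the path the bonds change in one stage.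

Return now to C6-O4 and N5-C2: at 75% of the stretch of the path in which the bonds change the electronic energy at B3LYP-D3(BJ)/def2-SVP in the gas phase is 50.0 kcal/mol above the minimum at the reactant end of the path, with C6-O4 at 2.50 Å (bond order 0.04), N5-C2 at 2.00 Å (0.29).

The point at 75% of that stretch is not the path's end: its energy stands 13.1 kcal/mol above the minimum at the product end of the path. The calculation gives a reaction energy of 36.9 kcal/mol in electronic energy between the minima at the two ends of the path at B3LYP-D3(BJ)/def2-SVP in the gas phase.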